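Start at the reactant end of the path, where no bond has begun to change, and write the step down whole: `c1cc(C2CC2)[n:9][c:1]([N:7]=[N+:3]=[N-:6])c1>>c1cc(C2CC2)[n:9]2[n:6][n:3][n:7][c:1]2c1`. As drawn, from left to right, this step is an azide-tetrazole ring closure.

Note to self: read the left side atom by atom. The reactant is a pyridine ring with two substituents, and they stand on the two ring carbons that flank the ring nitrogen N9. On one flank is C1, which carries the azide chain through N7. The chain runs from C1 to N7, then N3, then N6, and ends there. N3 has the formal plus charge, N6 the formal minus charge, and N6 has N3 as its sole neighbour. On the other flank of N9 is a ring carbon carrying the cyclopropyl group, so that group stands one atom away from N9. The three remaining ring carbons each have a hydrogen, and one of these is the ring neighbour of C1. N9 itself has no substituent: its two ring carbons are its sole neighbours.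

Now the right side, `c1cc(C2CC2)[n:9]2[n:6][n:3][n:7][c:1]2c1`. The six-membered ring is still there, and a second ring has appeared on it. This new ring is five-membered, with four nitrogens and one carbon, and it shares the atoms N9 and C1 with the six-membered ring. The cyclopropyl group stays on the carbon beside N9, and the three ring hydrogens stay too. The product as drawn has no formal charges.

What has to happen to get from left to right? The end of the azide chain has to reach the ring nitrogen. N9-N6 forms, and that is the one new bond of the step. No bond breaks: every pair of atoms joined on the left is still joined on the right. C1-N7 gains double-bond character, and N7-N3 loses double-bond character. N3-N6, a double bond in the azide as drawn, is a bond of the new ring in the product. So the thing to track along the path is N9-N6: how far has it come at the saddle point, and where does that put this step among the steps of its class?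

How far a bond has come means the share that it has made of its change in Wiberg bond order between the path's two ends; energies are electronic, at B3LYP-D3(BJ)/def2-SVP, in the gas phase, counted from the minimum at the reactant end of the path. The barrier comes to 20.3 kcal/mol, the reaction energy to +2.0 kcal/mol. The saddle point in numbers: N9-N6 1.98 Å (bond order 0.46). The forming bond has come 38% of its way at the saddle point; the 382 steps of its class computed alike show a median of 36%, eight of ten between 23% and 39%: this step lies at the upper edge of that span, within a point of its end. Of these steps the half with a reaction energy of +0.9 kcal/mol or under has its saddle points at a median of 25%, the other half at 38%: in this class the bonds have come less far at the saddle points of the steps with the lower reaction energies; this step is of the half with the higher reaction energies. Three classes computed alike, in the order of their median reaction energies, each with that median and with the median of how far the bonds have come at its saddle points: a Diels-Alder reaction, 3,848 steps: -34.9 kcal/mol, 35%; a cycloreversion of a primary ozonide to a carbonyl oxide and a carbonyl compound, 32 steps: -10.1 kcal/mol, 54%; this step's class, 382 steps: +0.9 kcal/mol, 36%. On a next step of this step's class allow for 13 points to either side of the class's median: eight of ten or more of its steps lie within that; less far the lower that next step's reaction energy. This step's reaction energy is better taken from ωB97M-V/def2-TZVP, which on the same geometries gives -3.0 kcal/mol. In electronic energy the step is therefore downhill, not uphill. At ωB97M-V/def2-TZVP the median reaction energy for this step's class would be about -5 kcal/mol in place of +0.9 kcal/mol, so over half of the steps counted for it are downhill, not uphill.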